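Two reactions go up on the board side by side, `C=[C:2]([CH:8]=[O:3])[CH:7](C)N.C[OH:13]>>C=[C:2]([O:13]C)[CH:8]([OH:3])[CH:7](C)N` and then `[NH:5]=[CH2:1].CN(C)[NH:10][CH3:6]>>CN(C)[NH:10][CH2:1][NH:5][CH3:6]`. Between the methanol that meets an amino-bearing unsaturated aldehyde and the hydrazine that hands its methyl group to an imine, how do the two barriers stand against each other, in electronic energy and in free energy?

We begin with the aldehyde on the left of the first reaction. Its branching carbon, C2, carries three things: a methylene end joined by a double bond, the aldehyde carbon C8 with its double bond to O3, and the saturated carbon C7. That carbon C7 bears a methyl group, an amino group and a hydrogen. Beside the aldehyde stands methanol, drawn with its oxygen O13 and its hydroxyl hydrogen H13.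

Now we walk through the changes. C7-C2 breaks and C8-C7 forms: the carbon with the methyl and amino groups moves from C2 onto the neighbouring aldehyde carbon. C2-O13 forms, and the methanol oxygen takes up the place on C2. O13-H13 breaks and O3-H13 forms: the hydroxyl hydrogen crosses from the methanol oxygen to the aldehyde oxygen. C8-O3 drops to a single bond. Three bonds form and two break in the same step. Walking along these bonds, the reacting atoms at the transition state form a ring of six atoms: C2, C7, C8, O3, H13 and O13.

What stands at the end? C8 now holds a hydroxyl group, made of O3 and the former H13, and C2 holds a methoxy group. The methylene end is still joined to C2 by its double bond. The aldehyde group is gone. The hydrogens on the methylene end, on the methyl groups, on the amino group, on C7 and on C8 stay where they are drawn.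

The second reaction starts from an imine: the methylene carbon C1 joined by a double bond to N5, which bears a hydrogen. Its partner is trimethylhydrazine, in which a dimethylamino nitrogen is bonded to N10, and N10 carries a hydrogen and the methyl carbon C6. C6-N10 breaks and C6-N5 forms: the methyl group moves from the hydrazine nitrogen to the imine nitrogen. C1-N10 forms, tying the hydrazine nitrogen to the imine carbon. C1-N5 drops to a single bond. Two bonds form and one breaks. The reacting atoms at the transition state form a ring of four atoms: C1, N5, C6 and N10.

At the end we have an open chain: a methylamino group, the methylene carbon C1, then N10 with its hydrogen, then the dimethylamino nitrogen. The imine double bond is gone. The nitrogen-nitrogen bond of the hydrazine stays in place, and N5 and N10 each keep their hydrogen.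

Now we read across the two drawings. Each has a double bond from a carbon to another atom that ends as a single bond, carbon to oxygen on the aldehyde side and carbon to nitrogen on the imine side. In the aldehyde drawing, C7 moves from C2 onto C8, an atom of the double bond. In the imine drawing, C6 moves from N10 onto N5, an atom of the double bond. The atoms that change their bonds are carbon, oxygen and hydrogen on the aldehyde side, and carbon and nitrogen on the imine side. The aldehyde drawing also carries a carbon-carbon double bond and an amino group, and the imine drawing carries a nitrogen-nitrogen bond.

Side by side on the board, one or more of the bonds that form or break in the first reaction end at a hydrogen atom, in the second reaction none does; both start from two molecules and end as one; the two are paired because their electronic barriers lie within 5.0 kcal/mol, their heavy atoms within three, they share no molecule and are not of one class.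

The level is ωB97M-V/def2-TZVP on geometries from B3LYP-D3(BJ)/def2-SVP in the gas phase throughout; each barrier is counted from the separated molecules. Zero-point and thermal terms come from a frequency calculation at B3LYP-D3(BJ)/def2-SVP, at 298.15 K.

From electronic energy to free energy, the first reaction's barrier in kcal/mol reads 74.3 (electronic energy), 72.6 (zero-point energy added), 72.3 (enthalpy), 83.4 (free energy, harmonic, 1 atm), 82.1 (free energy, low modes after Grimme, 1 M).

The barrier of the second reaction, kind by kind, in kcal/mol: 73.4 (electronic energy), 74.1 (with zero-point energy), 73.2 (enthalpy), 85.5 (free energy, harmonic, 1 atm), 83.8 (free energy, low modes after Grimme, 1 M).

From 1 atm to 1 M both free-energy barriers fall by 1.9 kcal/mol at 298.15 K (RT ln 24.46): in each reaction two molecules become one saddle point. What is left of the last step once the standard state is set aside, about +0.7 in the first reaction and about +0.2 kcal/mol in the second, is the low modes' treatment after Grimme.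

In electronic energy the two barriers lie within 1.0 kcal/mol of each other; in free energy (low modes after Grimme, 1 M) the second reaction's is the higher by 1.7 kcal/mol. Zero-point energy changes the first reaction's barrier less the second's by -2.4, the step to enthalpy by +0.6, the step to free energy by -1.2 and the last step by +0.4 kcal/mol: -2.6 kcal/mol in all, from +0.9 kcal/mol in electronic energy to -1.7 kcal/mol in free energy (low modes after Grimme, 1 M); a plus raises the first reaction's barrier against the second's. The largest of the four parts is that of zero-point energy; among pairs of this kind (a hydrogen at the changing bonds in one reaction alone; both from two molecules to one) chosen as this one is, computed alike, in which one step leads at all, it is that step in 57 of every 100; the parts of zero-point energy and of the step to enthalpy have opposite signs. Adding zero-point energy moves the first reaction's barrier by -1.7 and the second reaction's by +0.7 kcal/mol: the first reaction's step is the lower.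

In the drawing, O13-H13 sits in the methanol, joining its oxygen to its hydroxyl hydrogen, and it breaks. Counted off the drawings, the first reaction has thirteen bonds to hydrogen at its start and the second thirteen. The first reaction has thirteen modes above 2,500 cm-1 in the two separate molecules and twelve at the saddle point; the second has thirteen and thirteen; in both the first count equals the number of bonds to hydrogen atoms; in the first reaction one bond to hydrogen breaks, O13-H13, and one such mode is missing at the saddle point; in the second reaction none breaks and none is missing. Of the two zero-point steps the modes above 2,500 cm-1 give -5.6 in the first reaction and +0.6 kcal/mol in the second, the lower in the first reaction; all other modes together give +3.9 in the first and +0.1 kcal/mol in the second. As in 67 of 100 pairs of this kind, the reaction with a hydrogen among the atoms whose bonds form or break has the lower zero-point step; this share is counted over all pairs of the kind, and asks only which zero-point step is the lower. The modes above 2,500 cm-1 are the stretches of the bonds to hydrogen; in the first reaction the hydrogen whose bond breaks has no such stretch at the saddle point, and that stretch's zero-point energy comes off the barrier; the modes above 2,500 cm-1 put 6.2 kcal/mol between the two zero-point steps, and all other modes together close 3.8 kcal/mol of that gap again.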